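The bonds to be made and broken in `C[C:5]([CH3:9])=[CH:4]/[C:2](C)=[N:6]/C(F)(F)F>>C[C:5](=[CH2:9])/[CH:4]=[C:2](/C)[NH:6]C(F)(F)F` are H9-N6, which forms, and H9-C9, which breaks. As drawn, from left to right, this step is a [1,5] sigmatropic shift of hydrogen from a methyl group, cis to the imine carbon and facing the lone pair of nitrogen, to the nitrogen of a 1-azadiene, giving a dienamine. The reactant carries two methyl groups on C5; C9 is the carbon of one of them, with H9 among its three hydrogens. C5 is double-bonded to C4, which bears one hydrogen and is joined by a single bond to C2. C2 bears a methyl group and is double-bonded to N6, and N6 bears the trifluoromethyl group and, as drawn, no hydrogen. In the product, N6 bears the former H9 beside the trifluoromethyl group. C9-C5 rises to a double bond, which makes C9 a methylene end on C5, and C4-C2 rises to a double bond. C5-C4 drops to a single bond, and C2-N6 drops to a single bond. On geometries from B3LYP-D3(BJ)/def2-SVP throughout: electronic energies in the gas phase, with barriers from the reactant at its lowest located minimum. Between B3LYP/def2-SVP and B3LYP-D3(BJ)/def2-SVP this step's barrier moves by -0.4 kcal/mol: from 24.9 kcal/mol to 24.5 kcal/mol. Computed alike, 193 steps of its class show a median move of -0.7 kcal/mol; between -1.4 kcal/mol and -0.4 kcal/mol fall eight of ten moves: this step lies at the upper edge of that span. The class's median added to the barrier at B3LYP/def2-SVP estimates the barrier at B3LYP-D3(BJ)/def2-SVP for a next step computed alike, 0.7 kcal/mol being the allowance: it held in eight of ten or more of these steps. By themselves this step's two barriers differ by 0.4 kcal/mol; the sum comes to 24.2 kcal/mol with the median, 0.3 kcal/mol away: within the allowance. None of the 193 steps counted is this step.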